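`N#C[C:7]1(C#N)[CH2:1][N:8]1c1ccc(F)cc1`

Look at C7: it carries two cyano groups. Its neighbour N8 bears a fluorophenyl group, and C1 is a plain methylene with two hydrogens. What links the three? The reactant has a ring of three atoms, two carbons and one nitrogen. Here is the step as drawn: `N#C[C:7]1(C#N)[CH2:1][N:8]1c1ccc(F)cc1>>N#C[C-:7](C#N)[N+:8](c1ccc(F)cc1)=[CH2:1]`.

The step drawn here, read from left to right, is a ring opening of an aziridine to an azomethine ylide.

What changes? C7-C1 breaks, and N8-C1 rises to a double bond. In the product as drawn, N8 has a positive formal charge and C7 a negative one. The saddle point and the minima on both sides were optimised at B3LYP-D3(BJ)/def2-SVP, and every other level here is a single point on those geometries. How high is the barrier at each level? How far does the number differ from one level to another? And does the step release energy or cost it?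

Unless something else is named, an energy here is an electronic energy at B3LYP-D3(BJ)/def2-SVP in the gas phase, and a barrier is counted from the reactant at its lowest located minimum.

Take the shifts before the barriers, and stay with the basis set of the geometry to begin with. Here, going from B3LYP-D3(BJ)/def2-SVP to B3LYP/def2-SVP//B3LYP-D3(BJ)/def2-SVP, in electronic energy in the gas phase, moves the barrier, counted from the reactant at its lowest located minimum, by 0.4 kcal/mol, which counts as about the same. In the same basis set, going from B3LYP-D3(BJ)/def2-SVP to ωB97X-D/def2-SVP//B3LYP-D3(BJ)/def2-SVP, in electronic energy in the gas phase, raises the barrier, counted from the reactant at its lowest located minimum, by 5.7 kcal/mol. Now you change the basis set too. On this next move, going from B3LYP-D3(BJ)/def2-SVP to PBE0-D3(BJ)/def2-TZVP//B3LYP-D3(BJ)/def2-SVP, in electronic energy in the gas phase, raises the barrier, counted from the reactant at its lowest located minimum, by 4.4 kcal/mol. With that same basis set, going from B3LYP-D3(BJ)/def2-SVP to ωB97M-V/def2-TZVP//B3LYP-D3(BJ)/def2-SVP, in electronic energy in the gas phase, raises the barrier, counted from the reactant at its lowest located minimum, by 8.0 kcal/mol. For the last level, going from B3LYP-D3(BJ)/def2-SVP to M06-2X/6-311+G(d,p)//B3LYP-D3(BJ)/def2-SVP, in electronic energy in the gas phase, raises the barrier, counted from the reactant at its lowest located minimum, by 8.0 kcal/mol.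

So what are the barriers themselves? You begin with a 24.4 kcal/mol barrier in electronic energy above the reactant at its lowest located minimum at B3LYP-D3(BJ)/def2-SVP in the gas phase. Then comes a 24.0 kcal/mol barrier in electronic energy above the reactant at its lowest located minimum at B3LYP/def2-SVP//B3LYP-D3(BJ)/def2-SVP in the gas phase. Next stands a 30.1 kcal/mol barrier in electronic energy above the reactant at its lowest located minimum at ωB97X-D/def2-SVP//B3LYP-D3(BJ)/def2-SVP in the gas phase. After that you have a 28.8 kcal/mol barrier in electronic energy above the reactant at its lowest located minimum at PBE0-D3(BJ)/def2-TZVP//B3LYP-D3(BJ)/def2-SVP in the gas phase. The next entry is a 32.5 kcal/mol barrier in electronic energy above the reactant at its lowest located minimum at ωB97M-V/def2-TZVP//B3LYP-D3(BJ)/def2-SVP in the gas phase. The series closes with a 32.4 kcal/mol barrier in electronic energy above the reactant at its lowest located minimum at M06-2X/6-311+G(d,p)//B3LYP-D3(BJ)/def2-SVP in the gas phase.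

And the two ends of the step? Go through the levels in the same order. You begin with a -1.7 kcal/mol reaction energy in electronic energy between the separate, relaxed molecules of the two sides at B3LYP-D3(BJ)/def2-SVP in the gas phase. Then comes a -0.8 kcal/mol reaction energy in electronic energy between the separate, relaxed molecules of the two sides at B3LYP/def2-SVP//B3LYP-D3(BJ)/def2-SVP in the gas phase. Next stands a 5.2 kcal/mol reaction energy in electronic energy between the separate, relaxed molecules of the two sides at ωB97X-D/def2-SVP//B3LYP-D3(BJ)/def2-SVP in the gas phase. After that you have a 2.8 kcal/mol reaction energy in electronic energy between the separate, relaxed molecules of the two sides at PBE0-D3(BJ)/def2-TZVP//B3LYP-D3(BJ)/def2-SVP in the gas phase. The next entry is a 6.4 kcal/mol reaction energy in electronic energy between the separate, relaxed molecules of the two sides at ωB97M-V/def2-TZVP//B3LYP-D3(BJ)/def2-SVP in the gas phase. The series closes with a 6.3 kcal/mol reaction energy in electronic energy between the separate, relaxed molecules of the two sides at M06-2X/6-311+G(d,p)//B3LYP-D3(BJ)/def2-SVP in the gas phase.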